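The question is how high the barrier of `COC(=O)[CH:5]=[N+:7]=[N-:9].FC(F)[C:3]#[CH:4]>>COC(=O)[C@@H:5]1[N:7]=[N:9][C:3](C(F)F)=[CH:4]1` lies and what its transition state looks like.

On seeing the structures the forecaster reasoned that the ester group on C5 would draw electron density from the diazo carbon and lower the highest occupied orbital of that molecule, and that the difluoromethyl group on C3 would draw density from the alkyne and lower its empty orbital. The step drawn here, read from left to right, is a 1,3-dipolar cycloaddition of a diazo compound to an alkyne. Partner A is `COC(=O)[CH:5]=[N+:7]=[N-:9]`, which bears C5, N7 and N9, and partner B is `[CH:4]#[C:3]C(F)F`, which bears C3 and C4.

The drawing fixes what has to change. C5-C4 and N9-C3 are the new bonds, and the ring of the product holds C5, N7, N9, C3 and C4. C5 keeps the ester group and one hydrogen, C3 keeps the difluoromethyl group, and C4 keeps its hydrogen. C5-N7 drops to a single bond, and C4-C3 goes from the triple bond of the alkyne to the double bond of the ring.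

The forecaster reasoned that both partners were electron-poor, so that neither frontier-orbital pairing would be strongly favourable. It thought that C5 would be the nucleophilic end of partner A and that C4 would be the electrophilic end of partner B. It expected C5-C4 to be the more advanced of the two forming bonds. It reasoned that N9-C3 would trail and stay the longer one, since a less nucleophilic nitrogen would be meeting the substituted carbon C3. The forecaster pictured a weakly bound complex as the starting point. It expected the free-energy barrier to include a loss of translational and rotational entropy on top of the electronic barrier. It concluded that this entropic cost and the unfavourable electronic match would combine to give its estimate of the barrier. The forecaster concluded that both bonds would still be long and the alkyne only partly bent at the saddle point, which would make the transition state early.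

The calculation now takes over. Energies are given in free energy (low modes after Grimme, 1 atm) at ωB97M-V/def2-TZVP//B3LYP-D3(BJ)/def2-SVP in the gas phase and a barrier is counted from the complex of the two partners, unless something else is named. The path runs in one stage. Two orbital pairings can be set side by side: the gap from the HOMO of partner A to the LUMO of partner B at B3LYP-D3(BJ)/def2-SVP, 6.7 eV, is larger than the gap from the HOMO of partner B to the LUMO of partner A at B3LYP-D3(BJ)/def2-SVP, 6.4 eV.

Next comes the energy of the climb. The two distorted molecules attract each other at the saddle point, and the account of that runs as follows in electronic terms: the 19.2 kcal/mol of electronic energy to distort partner A, the 9.2 kcal/mol of electronic energy to distort partner B and the electronic interaction energy of -15.7 kcal/mol between them add up to the barrier of 12.7 kcal/mol in electronic energy above the separated molecules at B3LYP-D3(BJ)/def2-SVP in the gas phase. The figure that answers the question is a 22.1 kcal/mol barrier in free energy (low modes after Grimme, 1 atm) above the complex of the two partners at ωB97M-V/def2-TZVP//B3LYP-D3(BJ)/def2-SVP in the gas phase. The blind forecast of 24.0 kcal/mol for the barrier in free energy (low modes after Grimme, 1 atm) above the complex of the two partners at ωB97M-V/def2-TZVP//B3LYP-D3(BJ)/def2-SVP in the gas phase came out 1.9 kcal/mol too high, which counts as a hit. The far end of the path comes with a -40.5 kcal/mol reaction energy in free energy (low modes after Grimme, 1 atm) between the minima at the two ends of the path at ωB97M-V/def2-TZVP//B3LYP-D3(BJ)/def2-SVP in the gas phase.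

Now the geometry of the saddle point. The optimised structure has C5-C4 at 2.19 Å at the transition state. The forecast of 2.20 Å for C5-C4 came out 0.01 Å too long, which counts as a hit. The finished ring has C5-C4 at 1.49 Å at the product end of the path. The second new contact stands at N9-C3 at 2.30 Å at the transition state. The forecast of 2.50 Å for N9-C3 came out 0.20 Å too long. In the ring this bond reaches N9-C3 at 1.43 Å at the product end of the path.

Lengths are one measure of progress, and bond orders are another. The bond orders are of Wiberg's kind, in the IAO basis and the charges are IAO charges, at B3LYP-D3(BJ)/def2-SVP. The saddle point has C5-C4 with a bond order of 0.33 at the transition state and N9-C3 with a bond order of 0.25. Among the bonds already present in the two molecules, it has C5-N7 with a bond order of 1.26, C4-C3 with a bond order of 2.54 and N7-N9 with a bond order of 2.33. As for charge, partner A has given up 0.10 e of charge at the transition state, and partner B has taken up 0.10 e of charge at the transition state.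

How far along the path does the saddle point stand? C5-C4 has made 32% of its change in bond order at the transition state, and N9-C3 has made 23% of its change in bond order. Over the pair, the two forming bonds have made 28% of their change in bond order on average. The blind forecast that the transition state would be early holds: the saddle point is early.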